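Consider the addition `C/[CH:5]=[CH:8]\C.[H]/N=[C:9](\C)[NH2:7]>>[H]/N=[C:9](/C)[CH:5](C)[CH:8](C)[NH2:7]`, in which an alkene and an amidine give one open-chain product. How high is the barrier, and what is the reaction energy? Energies are given in electronic energy at B3LYP-D3/TZVP in the gas phase, unless something else is named, and a barrier is counted from the separate reactants, each as the data set optimised it on its own. The RGD1 data set reports no path followed from this saddle point at a DFT level; it assigned the saddle point to this reaction with a trained classifier; the energies, at B3LYP-D3/TZVP, are the set's own, and the bond orders and charges are ours, at B3LYP-D3(BJ)/def2-SVP on the set's geometries.

What do the drawn structures say about the bonds? In the reactants C9 carries the amino nitrogen N7, and C5 and C8 are the two carbons of the alkene double bond. In the product C9 is bonded to C5, N7 is bonded to C8, and C9 and N7 are no longer bonded. So C9-C5 forms, N7-C8 forms and C9-N7 breaks, while C8-C5 drops to a single bond. The amidine carbon and its amino group end up on neighbouring carbons of the former alkene.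

What shape does the saddle point have? The four reacting atoms C9, C5, C8 and N7 make up a ring of four atoms, each joined to two others by a bond that changes.

How close are the atoms in that ring? The calculation places 1.82 Å for C9-C5 and 1.99 Å for N7-C8 and 1.56 Å for C9-N7 at the transition state.

How strong are the bonds there? One definition is needed: by bond order is meant the Wiberg bond order in the IAO basis, by charge the IAO charge, at B3LYP-D3(BJ)/def2-SVP on the data set's geometries. For the two new bonds the calculation gives a C9-C5 bond order of 0.59 at the transition state and an N7-C8 bond order of 0.46. For the two old bonds it gives a C9-N7 bond order of 0.82 and a C8-C5 bond order of 1.19.

How far has each bond come, as a share of its own change between reactant and product? On the carbon-carbon bond, C9-C5 has made 61% of its change in bond order. On the two bonds to nitrogen, N7-C8 has made 45% of its change in bond order, and C9-N7 has made 30% of its change in bond order. Which comparisons does the calculation allow? C9-C5 is further along than N7-C8 at the transition state, and at the transition state, C9-C5 is further along than C9-N7.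

Where does the saddle point stand between the two sides? By the calculation, on average the three forming and breaking bonds stand at 45% of their change in bond order at the transition state, and this is a central transition state.

How is the charge spread over the four ring atoms? On the amidine side the calculation finds a charge of 0.26 e on C9 at the transition state and a charge of -0.45 e on N7. On the alkene side it finds a charge of 0.02 e on C8 and a charge of -0.20 e on C5.

How high is the climb to this four-membered ring? The calculation gives a barrier of 65.1 kcal/mol in electronic energy at B3LYP-D3/TZVP in the gas phase (above the separate reactants, each as the data set optimised it on its own).

What is the balance between the two sides, one double bond and one carbon-nitrogen bond exchanged for two new single bonds? The calculation gives a -9.4 kcal/mol reaction energy in electronic energy at B3LYP-D3/TZVP in the gas phase (between the molecules of the two sides, each as the data set optimised it on its own).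

And the way back? For the reverse reaction the calculation gives a reverse barrier of 74.5 kcal/mol in electronic energy at B3LYP-D3/TZVP in the gas phase (above the product as the data set optimised it on its own).

The answer: a barrier of 65.1 kcal/mol in electronic energy at B3LYP-D3/TZVP in the gas phase (above the separate reactants, each as the data set optimised it on its own); a reaction energy of -9.4 kcal/mol in electronic energy at B3LYP-D3/TZVP in the gas phase (between the molecules of the two sides, each as the data set optimised it on its own).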